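Nothing here gets believed until it can be checked, so begin with the drawing: `N#Cc1cccc([C:9]#[N+:2][O-:3])c1.C/[CH:7]=[CH:4]/C=O>>C[C@H:7]1[C:9](c2cccc(C#N)c2)=[N:2][O:3][C@@H:4]1C=O`. On the left, C9 carries a benzene ring, and that ring carries a cyano group in the meta position. C9 is bonded to N2, and N2 to O3, with a formal plus charge on N2 and a formal minus charge on O3. In the other partner, C7 carries a methyl group, C4 carries an aldehyde group, and C7 and C4 share a double bond.

As drawn, from left to right, this step is a 1,3-dipolar cycloaddition of a nitrile oxide to an alkene.

Two bonds form, C9-C7 and O3-C4. C7-C4 drops to a single bond. C9-N2 is drawn triple on the left and double on the right. The product holds a five-membered ring of three carbons, one nitrogen and one oxygen. The drawing is silent on the timing of the two new bonds and on the height of the path, so the calculation has to be asked.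

Any number needs its terms stated. Barriers are counted from the complex of the two partners; unless something else is named they are given in electronic energy, in the gas phase, at B3LYP-D3(BJ)/def2-SVP. By bond order is meant the Wiberg bond order in the IAO basis, by charge the IAO charge.

Take the atoms of the two new bonds, C9 with C7 and O3 with C4. How far apart do they stand on the climb? The point at 26% of the stretch of the path in which the bonds change has an electronic energy at B3LYP-D3(BJ)/def2-SVP in the gas phase of 15.9 kcal/mol above the complex of the two partners, with 2.23 Å for C9-C7 (bond order 0.25), 2.44 Å for O3-C4 (0.14).

Where on that stretch is the summit? The transition state is reached at 32% of the stretch of the path in which the bonds change. One measure alone proves little to a doubter. What do the bond orders say about the position of the summit? Early or late is judged here by the bond orders: on average the two forming bonds have come 27% of their way at the transition state (early under 40%, late over 60%), which makes it early; the place on the way, in per cent of the stretch, is a second measure.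

And how high is that summit? The calculation gives a barrier of 16.3 kcal/mol at B3LYP-D3(BJ)/def2-SVP in the gas phase, in electronic energy, above the complex of the two partners. A second level of theory puts the same summit at a barrier of 18.9 kcal/mol at ωB97M-V/def2-TZVP//B3LYP-D3(BJ)/def2-SVP in the gas phase, in electronic energy, above the complex of the two partners.

Now the bonds themselves. Do C9-C7 and O3-C4 change in concert, or does one of them run ahead? Along the path O3-C4 lags behind C9-C7. Is that claim good bond by bond, and where does each one reach its midpoint? C9-C7 reaches half of its change at 42% of the stretch of the path in which the bonds change, and O3-C4 reaches half of its change at 60% of that stretch. Along the path the bonds change in one stage.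

Back to C9-C7 and O3-C4 once more, near the close of the stretch. What do these two bonds show there? The point at 96% of the stretch of the path in which the bonds change has an electronic energy at B3LYP-D3(BJ)/def2-SVP in the gas phase of 21.7 kcal/mol below the complex of the two partners, with 1.55 Å for C9-C7 (bond order 0.95), 1.63 Å for O3-C4 (0.81).

From the point at 96% of that stretch the energy has 8.4 kcal/mol yet to fall to the minimum at the product end of the path. The whole step comes to a reaction energy of -30.1 kcal/mol at B3LYP-D3(BJ)/def2-SVP in the gas phase, in electronic energy, between the minima at the two ends of the path. With the geometries unchanged, a better level, ωB97M-V/def2-TZVP, gives this step a reaction energy of -40.8 kcal/mol.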